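I start with the structures. In `COC(=O)[c:3]1[cH:2][cH:8][cH:4]o1` the five-membered ring holds one oxygen, and C3, next to that oxygen, carries the ester group. C4 stands on the other side of the ring oxygen and bears a hydrogen. In `CC(=O)OC[CH:1]=[O:5]` the aldehyde carbon C1 carries the acetoxymethyl group, and O5 is its oxygen.

Now the whole step: `COC(=O)[c:3]1o[cH:4][cH:8][cH:2]1.CC(=O)OC[CH:1]=[O:5]>>COC(=O)[C@:3]12O[C@H:4]([CH:8]=[CH:2]1)[O:5][C@H:1]2COC(C)=O`

As drawn, from left to right, this step is a hetero-Diels-Alder reaction of a diene with a heterodienophile.

I read off the bonds. Two bonds form: C3-C1 and C4-O5. C1-O5 drops to a single bond. C3-C2 and C8-C4 each drop to a single bond, and C2-C8 rises to a double bond. At the saddle point the reacting atoms form a ring of six atoms, and this transition state is the exo one.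

The saddle point and the minima on both sides were optimised at B3LYP-D3(BJ)/def2-SVP. Every other level here is a single point on those geometries. So I have two questions. How high is the barrier at the geometry's own level? What does each other level give, and how far does it stand from that first barrier?

I fix my ground: the setting, unless another is named: electronic energy, B3LYP-D3(BJ)/def2-SVP, the gas phase, with a barrier measured from the separated molecules.

The calculation finds a barrier of 19.7 kcal/mol at B3LYP-D3(BJ)/def2-SVP in the gas phase, in electronic energy, above the separated molecules. For the step as a whole I note a reaction energy of 4.4 kcal/mol at B3LYP-D3(BJ)/def2-SVP in the gas phase, in electronic energy, between the separate, relaxed molecules of the two sides.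

I take B3LYP/def2-SVP next, on the same basis set. This single point yields a barrier of 29.5 kcal/mol at B3LYP/def2-SVP//B3LYP-D3(BJ)/def2-SVP in the gas phase, in electronic energy, above the separated molecules. The whole step then stands at a reaction energy of 14.3 kcal/mol at B3LYP/def2-SVP//B3LYP-D3(BJ)/def2-SVP in the gas phase, in electronic energy, between the separate, relaxed molecules of the two sides. Set against B3LYP-D3(BJ)/def2-SVP, B3LYP/def2-SVP//B3LYP-D3(BJ)/def2-SVP raises the barrier, counted from the separated molecules, by 9.8 kcal/mol; both barriers are in electronic energy in the gas phase.

Now I change functional and basis set at once, to M06-2X/def2-TZVP. Here I get a barrier of 22.7 kcal/mol at M06-2X/def2-TZVP//B3LYP-D3(BJ)/def2-SVP in the gas phase, in electronic energy, above the separated molecules. For the whole step I write down a reaction energy of 2.5 kcal/mol at M06-2X/def2-TZVP//B3LYP-D3(BJ)/def2-SVP in the gas phase, in electronic energy, between the separate, relaxed molecules of the two sides. Set against B3LYP-D3(BJ)/def2-SVP, M06-2X/def2-TZVP//B3LYP-D3(BJ)/def2-SVP raises the barrier, counted from the separated molecules, by 3.0 kcal/mol; both barriers are in electronic energy in the gas phase.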